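At the reactant end of the path stand an azimine and an alkene, each bond still as drawn on the left of the scheme `CC(=O)[N-:1]/[N+:9](C)=[N:8]/C.N#CC[CH:6]=[CH2:2]>>CC(=O)[N:1]1[N:9](C)[N:8](C)[CH2:2][C@@H:6]1CC#N`. As drawn, from left to right, this step is a 1,3-dipolar cycloaddition of an azimine to an alkene.

The azimine is `C/[N:8]=[N+:9](\C)[N-:1]C(C)=O`, a chain of three nitrogen atoms running N1, N9, N8. N1 carries the acetyl group and a formal negative charge. N9, the middle atom, carries a methyl group and a formal positive charge, and a double bond joins it to N8, which carries the second methyl group. The alkene is `[CH2:2]=[CH:6]CC#N`: C2 is its methylene end, and C6 bears the cyanomethyl group. Reading the two sides of the arrow, two bonds form, N8-C2 and N1-C6. N8-N9 drops to a single bond, and C2-C6 drops to a single bond. The two formal charges are gone on the right. The product `CC(=O)[N:1]1[C@@H:6](CC#N)[CH2:2][N:8](C)[N:9]1C` holds a ring of five atoms, N1, N9, N8, C2 and C6 in that sequence, with C6 joined back to N1. The acetyl group stays on N1, both methyl groups stay on their nitrogen atoms, and the cyanomethyl group stays on C6, now a stereocentre. At the transition state the reacting atoms form a ring of five atoms, exo with respect to the cyanomethyl group.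

The setting, unless another is named: electronic energy, B3LYP-D3(BJ)/def2-SVP, the gas phase, with a barrier measured from the complex of the two partners. The bond orders are of Wiberg's kind, in the IAO basis.

How far apart do N8 and C2, and N1 and C6, stand on the climb from the complex? At 25% of the stretch of the path in which the bonds change, the electronic energy at B3LYP-D3(BJ)/def2-SVP in the gas phase is 9.7 kcal/mol above the complex of the two partners, with N8-C2 at 2.47 Å (bond order 0.12), N1-C6 at 2.44 Å (0.11).

Where does the transition state lie? 55% of the stretch of the path in which the bonds change lies before the transition state. How high does it stand? The calculation gives a barrier of 14.7 kcal/mol above the complex of the two partners, in electronic energy at B3LYP-D3(BJ)/def2-SVP in the gas phase, alongside a barrier of 18.8 kcal/mol above the complex of the two partners, in electronic energy at ωB97M-V/def2-TZVP//B3LYP-D3(BJ)/def2-SVP in the gas phase. And what separates N8 from C2, and N1 from C6, at that place? At 55% of the stretch of the path in which the bonds change, the electronic energy at B3LYP-D3(BJ)/def2-SVP in the gas phase is 14.7 kcal/mol above the complex of the two partners, with N8-C2 at 2.06 Å (bond order 0.42), N1-C6 at 2.15 Å (0.35). How far have the two forming bonds come there, judged by bond order? At the transition state the two forming bonds stand, on average, at 39% of their change in bond order; under 40% counts as early and over 60% as late, so it is early; the per cent of the stretch measures something else, the place on the way. The path has a single stage.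

Beyond the transition state the labels to watch remain N8-C2 and N1-C6. At 97% of the stretch of the path in which the bonds change, the electronic energy at B3LYP-D3(BJ)/def2-SVP in the gas phase is 15.0 kcal/mol below the complex of the two partners, with N8-C2 at 1.50 Å (bond order 0.97), N1-C6 at 1.67 Å (0.87). From the point at 97% of that stretch the energy has 14.5 kcal/mol yet to fall to the minimum at the product end of the path. The step as a whole has a -29.5 kcal/mol reaction energy between the minima at the two ends of the path, in electronic energy at B3LYP-D3(BJ)/def2-SVP in the gas phase.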